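The left side of `CC(C)[C:9]1=[CH:3][CH2:6][C:2](=O)[O:1][C@H:8]1C>>CC(C)/[C:9]([CH:3]=[CH2:6])=[CH:8]/C.O=[C:2]=[O:1]` is a six-membered ring. C9 carries the isopropyl group and is double-bonded to C3. C8 carries the methyl group and the ring oxygen O1. C2 is the carbonyl carbon, joined to O1 and to the methylene C6.

Which bonds change? C6-C2 and C8-O1 break. C6-C3 rises to a double bond, C9-C8 rises to a double bond and O1-C2 gains double-bond character, while C3-C9 drops to a single bond.

As drawn, from left to right, this step is a retro-hetero-Diels-Alder loss of carbon dioxide from a 3,6-dihydro-2-pyranone to a diene.

What should this cost, and what should it return? The forecaster reasoned that the barrier would be set mainly by the cost of breaking two sigma bonds, only partly repaid by the new pi bonds. It reasoned that the isopropyl group on C9 should ease the step by stabilising the forming C9-C8 double bond. The forecaster reasoned that the two sigma bonds and one carbon-carbon pi bond lost would be outweighed by the two carbon-carbon pi bonds of a conjugated diene and the strong second pi bond of carbon dioxide. It concluded that the step should run downhill in electronic energy.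

How high is the saddle point? To fix the terms, unless something else is named, an energy here is an electronic energy at ωB97M-V/def2-TZVP on geometries from B3LYP-D3(BJ)/def2-SVP in the gas phase, and a barrier is counted from the reactant at its lowest located minimum. For this ring the calculation arrives at a barrier of 50.6 kcal/mol in electronic energy above the reactant at its lowest located minimum at ωB97M-V/def2-TZVP//B3LYP-D3(BJ)/def2-SVP in the gas phase.

The blind forecast of 38.0 kcal/mol for the barrier in electronic energy above the reactant at its lowest located minimum at ωB97M-V/def2-TZVP//B3LYP-D3(BJ)/def2-SVP in the gas phase lies 12.6 kcal/mol under the calculated value.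

Does another starting point exist? The path has a minimum at its reactant end, a starting point of its own. The calculation places the saddle point at a barrier of 50.6 kcal/mol in electronic energy above the minimum at the reactant end of the path at ωB97M-V/def2-TZVP//B3LYP-D3(BJ)/def2-SVP in the gas phase.

What does a change of method do? On the geometries optimised at B3LYP-D3(BJ)/def2-SVP, the saddle point's and those of the minima on both sides, the barrier in electronic energy above the reactant at its lowest located minimum in the gas phase comes to 43.7 kcal/mol at B3LYP-D3(BJ)/def2-SVP, 51.6 kcal/mol at M06-2X/def2-TZVP, 47.9 kcal/mol at ωB97X-D/6-311+G(d,p), 49.1 kcal/mol at ωB97X-D/def2-TZVP and 50.6 kcal/mol at ωB97M-V/def2-TZVP.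

How far does each method move the number? Of these, going from B3LYP-D3(BJ)/def2-SVP to M06-2X/def2-TZVP//B3LYP-D3(BJ)/def2-SVP, in electronic energy in the gas phase, raises the barrier, counted from the reactant at its lowest located minimum, by 7.8 kcal/mol. Then, going from B3LYP-D3(BJ)/def2-SVP to ωB97X-D/def2-TZVP//B3LYP-D3(BJ)/def2-SVP, in electronic energy in the gas phase, raises the barrier, counted from the reactant at its lowest located minimum, by 5.3 kcal/mol. Also, going from B3LYP-D3(BJ)/def2-SVP to ωB97X-D/6-311+G(d,p)//B3LYP-D3(BJ)/def2-SVP, in electronic energy in the gas phase, raises the barrier, counted from the reactant at its lowest located minimum, by 4.1 kcal/mol.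

What does a surrounding continuum do? Going from the gas phase to a conductor-like polarizable continuum model of acetonitrile at B3LYP-D3(BJ)/def2-SVP, in electronic energy, lowers the barrier, counted from the reactant at its lowest located minimum, by 2.5 kcal/mol, and going from the gas phase to the SMD (solvation model based on density) continuum model of acetonitrile at B3LYP-D3(BJ)/def2-SVP, in electronic energy, lowers the barrier, counted from the reactant at its lowest located minimum, by 1.9 kcal/mol. For the other solvent, going from the gas phase to a conductor-like polarizable continuum model of toluene at B3LYP-D3(BJ)/def2-SVP, in electronic energy, lowers the barrier, counted from the reactant at its lowest located minimum, by 1.3 kcal/mol, and going from the gas phase to the SMD (solvation model based on density) continuum model of toluene at B3LYP-D3(BJ)/def2-SVP, in electronic energy, moves the barrier, counted from the reactant at its lowest located minimum, by 0.8 kcal/mol, which counts as about the same.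

Where does the step lead? The path ends at a reaction energy of 4.5 kcal/mol in electronic energy between the minima at the two ends of the path at ωB97M-V/def2-TZVP//B3LYP-D3(BJ)/def2-SVP in the gas phase. A second figure for that span is a reaction energy of 3.2 kcal/mol in electronic energy between the minima at the two ends of the path at B3LYP-D3(BJ)/def2-SVP in the gas phase.

The two products can also be taken apart from each other. That count comes to a reaction energy of 6.5 kcal/mol in electronic energy between the separate, relaxed molecules of the two sides at ωB97M-V/def2-TZVP//B3LYP-D3(BJ)/def2-SVP in the gas phase.

The blind forecast of -10.0 kcal/mol for the reaction energy in electronic energy between the separate, relaxed molecules of the two sides at ωB97M-V/def2-TZVP//B3LYP-D3(BJ)/def2-SVP in the gas phase lies 16.5 kcal/mol under the calculated value.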